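Could you take me along the path of this reaction, bond by bond?

Gladly. We begin at the reactant end, with the two molecules as drawn and every bond still in its drawn place: `C=CC[N+:3](=[CH2:8])[O-:5].CC(=O)N(C)[CH:6]=[CH2:2]>>C=CC[N:3]1[CH2:8][CH2:2][C@@H:6](N(C)C(C)=O)[O:5]1`. As drawn, from left to right, this step is a 1,3-dipolar cycloaddition of a nitrone to an alkene.

Take the left-hand molecule, `C=CC[N+:3](=[CH2:8])[O-:5]`. N3 carries a formal positive charge and O5 a formal negative charge. N3 is double-bonded to the methylene carbon C8, and it also holds a three-carbon chain that ends in its own double bond. Now the right-hand molecule, `CC(=O)N(C)[CH:6]=[CH2:2]`. Its double bond joins C6 to the terminal carbon C2, and C6 holds an amide nitrogen that bears a methyl group and an acetyl group.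

Set these beside the drawn product, `C=CC[N:3]1[CH2:8][CH2:2][C@@H:6](N(C)C(C)=O)[O:5]1`. Walk round its ring: N3, C8, C2, C6, O5, and back to N3. Counted round, that ring has five atoms. The formal charges on N3 and O5 are gone. C8 now stands between N3 and C2, and O5 stands between N3 and C6. Reading the two sides against each other, two bonds form: C8-C2 and O5-C6. C8-N3 drops to a single bond, and C2-C6 drops to a single bond. The chain on N3 and the amide group on C6 are drawn alike on both sides.

Now for the numbers along the path. Here the level is B3LYP-D3(BJ)/def2-SVP in the gas phase, energies are told in electronic energy and a barrier is measured from the complex of the two partners, save where something else is named. The bond orders are of Wiberg's kind, in the IAO basis and the charges are IAO charges.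

Put your eye on the pairs C8 and C2, O5 and C6. In the calculation, at 2% of the stretch of the path in which the bonds change, the electronic energy at B3LYP-D3(BJ)/def2-SVP in the gas phase is 6.7 kcal/mol above the complex of the two partners, with C8-C2 at 2.75 Å (bond order 0.06), O5-C6 at 2.62 Å (0.05).

How high is the barrier on this path? The climb comes out as a 15.3 kcal/mol barrier at B3LYP-D3(BJ)/def2-SVP in the gas phase, in electronic energy, above the complex of the two partners. Beside it stands an 18.4 kcal/mol barrier at ωB97M-V/def2-TZVP//B3LYP-D3(BJ)/def2-SVP in the gas phase, in electronic energy, above the complex of the two partners.

Where does the transition state lie? The transition state is reached at 44% of the stretch of the path in which the bonds change.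

How far have the two forming bonds changed at that point? At the transition state the two forming bonds stand, on average, at 37% of their change in bond order; under 40% counts as early and over 60% as late, so it is early; the per cent of the stretch measures something else, the place on the way. Along the path the bonds change in one stage.

Now look at C8-C2 and O5-C6 once more, on the product side of the transition state. Next, at 74% of the stretch of the path in which the bonds change, the electronic energy at B3LYP-D3(BJ)/def2-SVP in the gas phase is 1.4 kcal/mol above the complex of the two partners, with C8-C2 at 1.63 Å (bond order 0.90), O5-C6 at 1.98 Å (0.55).

The path goes on beyond the point at 74% of that stretch: the energy there is still 20.3 kcal/mol above the minimum at the product end of the path. For the step as a whole, the calculation gives a -18.9 kcal/mol reaction energy at B3LYP-D3(BJ)/def2-SVP in the gas phase, in electronic energy, between the minima at the two ends of the path.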